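`N#CC[CH:4]=[CH2:10].C1CCC([C:8](=[O:9])[O:7][OH:2])C1>>N#CC[C@@H:4]1[CH2:10][O:2]1.C1CCC([C:8]([OH:9])=[O:7])C1`

`FC(F)(F)[CH:4]=[CH2:10].C1CCC([C:8](=[O:9])[O:7][OH:2])C1>>FC(F)(F)[C@H:4]1[CH2:10][O:2]1.C1CCC([C:8]([OH:9])=[O:7])C1`

The pair shown is made of two reactions of a single class: from left to right as drawn, an epoxidation of an alkene by a peracid (the Prilezhaev reaction) each time.

Both the cyanomethyl member and the trifluoromethyl member have the same peracid on the left-hand side: a cyclopentane ring carrying the carbonyl carbon C8. C8 is bonded to O9 by a double bond and to O7 by a single bond, O7 is bonded to O2, and O2 is bonded to H2. Beside the peracid stands a terminal alkene, whose double bond joins C4 to the methylene end C10. The right-hand side of each reaction holds an epoxide, which is a three-membered ring, and cyclopentanecarboxylic acid. The epoxide ring consists of C4, C10 and O2. Three bonds are new on the right-hand side: C10-O2, C4-O2 and H2-O9. Two bonds are gone: O2-H2 and O2-O7. C10-C4 drops to a single bond, C8-O9 drops to a single bond, and O7-C8 rises to a double bond. The one group changed from one member to the other stands on C4: a cyanomethyl group in the cyanomethyl member, a trifluoromethyl group in the trifluoromethyl member. On both sides it sits directly on C4, an atom whose bonds change: on an alkene carbon on the left-hand side, on an epoxide ring carbon on the right-hand side. In the cyanomethyl member, the atom bonded to C4 is a methylene carbon that carries the cyano group. In the trifluoromethyl member, the atom bonded to C4 carries three fluorine atoms.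

Both reaction energies are defined alike: the difference between the separate, relaxed molecules of the two sides, with the left-hand side subtracted; reaction energies are ranked with their signs, the more negative being the lower, and not ranked at 1.0 kcal/mol or less apart; only the level changes; the reaction energies stay electronic and in the gas phase; reactants and products keep the structures optimised at B3LYP-D3(BJ)/def2-SVP, at whichever level their energy is computed.

The reaction energies at B3LYP/def2-SVP are -47.6 kcal/mol (the cyanomethyl member) and -46.3 kcal/mol (the trifluoromethyl member), so that the cyanomethyl member lies 1.3 kcal/mol lower.

The cyanomethyl member has a reaction energy of -47.1 kcal/mol at B3LYP-D3(BJ)/def2-SVP, the trifluoromethyl member one of -46.2 kcal/mol; with a difference of 0.9 kcal/mol no lower member is named.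

The difference, the trifluoromethyl member's reaction energy less the cyanomethyl member's, is what a formal exchange would cost or give: the trifluoromethyl member's reaction forwards together with the cyanomethyl member's backwards.

Between B3LYP/def2-SVP and B3LYP-D3(BJ)/def2-SVP the shifts in reaction energy are +0.5 kcal/mol for the cyanomethyl member, +0.1 kcal/mol for the trifluoromethyl member; that takes the difference from +1.3 kcal/mol to +0.9 kcal/mol: a change of 0.4 kcal/mol.

In this class, where 570 pairs of 412 reactions are counted, the median shift of a reaction energy is 0.1 kcal/mol in size, the median change of a difference 0.1 kcal/mol; eight in ten differences change by 0.2 kcal/mol or less; ranking is possible at B3LYP/def2-SVP for 315 pairs: at B3LYP-D3(BJ)/def2-SVP the ranking comes out the same in 309, opposite in none, too close to call in 6; this pair is part of that count.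

If the pair is a new one of this class, the difference at B3LYP-D3(BJ)/def2-SVP can be put equal to the one at B3LYP/def2-SVP, a rule that is off by 0.2 kcal/mol or less eight times out of ten; of the 315 ranked pairs the ranking survives in 309; in this class one reaction energy alone shifts no more than a difference changes: 0.1 kcal/mol against 0.1 kcal/mol in the median; the counts compare one setting with the other and give no verdict on either level.

Carried over unchanged, this pair's difference would be off by 0.4 kcal/mol, outside the 0.2 kcal/mol allowed; the cyanomethyl member lies lower at B3LYP/def2-SVP, while at B3LYP-D3(BJ)/def2-SVP no lower member can be named.

How often such an estimate holds was counted on some computed cases of the class; for further cases it may hold less often.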